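What did the forecaster have to go on? It had the drawn structures, the list of bonds that change, the level and the medium. It had no energy, no distance and no bond order from any calculation.

The structures themselves say a good deal. The reactant is `C[C@:8](c1ccoc1)([CH2:3][CH:6]=[CH2:7])[CH:2]=[CH2:9]` and the product is `C/[C:8](c1ccoc1)=[CH:2]/[CH2:9][CH2:7][CH:6]=[CH2:3]`. C8 carries four carbon groups: a methyl group, a furyl ring, a vinyl arm through C2 and an allyl arm through C3. C3-C8 breaks. C7-C9 forms between the two terminal alkene carbons. C6-C3 rises to a double bond, and C8-C2 rises to a double bond. C7-C6 drops to a single bond, and C2-C9 drops to a single bond. At the saddle point the reacting atoms make a ring of six atoms, in the chair shape.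

How high should the climb be? The forecaster reasoned that the methyl group and the furyl ring would stabilise radical-like character growing on C8. It also expected the product to lie clearly below the reactant, since the new alkene at C8 would be conjugated with the furan ring. The forecaster concluded that both effects should put the barrier below that of an unsubstituted hexadiene.

How long should the two partial bonds be? The forecaster argued that the groups on C8 would stabilise separated allyl fragments, so that both partial bonds should be stretched. It expected C3-C8 to be slightly the more extended of the two.

Where along the path should the saddle point lie? The forecaster thought that the drive toward the conjugated product should place it on the reactant side.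

Now the calculation, one question at a time. What kind of path is it? For this rearrangement the path has a single stage, and the saddle point carries a single imaginary frequency of 478i cm-1.

What must be known about the new bond? Its length, and the optimised structure has C7-C9 measuring 2.17 Å at the transition state, against C7-C9 measuring 1.55 Å at the product end of the path. On that distance, the blind forecast of 2.30 Å for C7-C9 at the transition state was 0.13 Å too long, which counts as a hit.

And the bond that is given up? It starts with C3-C8 measuring 1.57 Å at the reactant end of the path, and the saddle point shows C3-C8 measuring 2.14 Å at the transition state. The forecast of 2.35 Å for C3-C8 was 0.21 Å too long.

Lengths alone leave open how much bonding remains, and that calls for a convention: bond orders are Wiberg bond orders in the IAO basis and charges are IAO charges, at B3LYP-D3(BJ)/def2-SVP. The computed structure has a bond order of 0.41 for C7-C9 at the transition state and a bond order of 0.43 for C3-C8. In terms of progress, C7-C9 has made 41% of its change in bond order, and C3-C8 has made 54% of its change in bond order. Across both, the two forming and breaking bonds have made 48% of their change in bond order on average. As to the place of the saddle point on the path, the blind forecast that the transition state would be early does not hold: this is a central transition state.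

Does charge collect on C8? The calculation finds C8 with a charge of 0.04 e at the reactant end of the path and C8 with a charge of 0.04 e at the transition state.

The energies remain, and they too need their terms stated: the level is ωB97M-V/def2-TZVP//B3LYP-D3(BJ)/def2-SVP in the gas phase and the energies are given in free energy (harmonic, 1 atm), unless something else is named; a barrier is counted from the reactant at its lowest located minimum. The balance of the two sides comes out as a -2.9 kcal/mol reaction energy in free energy (harmonic, 1 atm) between the separate, relaxed molecules of the two sides at ωB97M-V/def2-TZVP//B3LYP-D3(BJ)/def2-SVP in the gas phase. The climb to the chair saddle point is a 38.2 kcal/mol barrier in free energy (harmonic, 1 atm) above the reactant at its lowest located minimum at ωB97M-V/def2-TZVP//B3LYP-D3(BJ)/def2-SVP in the gas phase. For this last quantity, the blind forecast of 29.0 kcal/mol for the barrier in free energy (harmonic, 1 atm) above the reactant at its lowest located minimum at ωB97M-V/def2-TZVP//B3LYP-D3(BJ)/def2-SVP in the gas phase was 9.2 kcal/mol too low.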